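`O=Cc1cc[c:4]([O:5]/[CH:8]=[N:3]/c2ccccc2)cc1`

The bond C4-N3 has to be made and the bond C4-O5 has to be broken in the reaction `O=Cc1cc[c:4]([O:5]/[CH:8]=[N:3]/c2ccccc2)cc1>>O=Cc1cc[c:4]([N:3](c2ccccc2)[CH:8]=[O:5])cc1`. The step drawn here, read from left to right, is a Chapman rearrangement.

What is the reactant? It is an aryl formimidate, `O=Cc1cc[c:4]([O:5]/[CH:8]=[N:3]/c2ccccc2)cc1`, with two six-membered aromatic rings. One ring is a plain phenyl group on N3. The other is a benzene ring whose carbon C4 bears O5, and the position para to C4 carries a formyl group. A chain of O5, C8 and N3 links the two rings.

What sits at each reacting atom as drawn? C4 is a ring carbon with two ring neighbours and O5, and it bears no hydrogen. O5 has single bonds to C4 and C8. C8 bears one hydrogen, a single bond to O5 and a double bond to N3. N3 has C8 and the phenyl group as its two neighbours.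

Which group changes its place? The ring with the formyl group is the one that migrates. It stays attached through C4, and C4 passes from O5 to N3, the far end of the chain. The phenyl group stays on N3, and the hydrogen stays on C8.

What happens to the bonds of the chain? O5-C8 rises to a double bond. C8-N3 drops to a single bond.

What is new in the product, `O=Cc1cc[c:4]([N:3]([CH:8]=[O:5])c2ccccc2)cc1`? It is a formamide: N3 now bears three carbon atoms, namely C4, C8 and the phenyl group, and O5 is the carbonyl oxygen on C8.

Electronic energies in the gas phase, barriers from the reactant at its lowest located minimum; both levels on geometries from B3LYP-D3(BJ)/def2-SVP. At B3LYP/def2-SVP this step's barrier is 43.4 kcal/mol, at B3LYP-D3(BJ)/def2-SVP 41.6 kcal/mol: a move by -1.8 kcal/mol. Over 117 steps of the class, computed alike, that change has a median of -0.3 kcal/mol; its middle eight tenths run from -1.6 kcal/mol to +0.2 kcal/mol: this step lies under the lower end of that span. Between B3LYP/def2-SVP and B3LYP-D3(BJ)/def2-SVP the class's median move is small, -0.3 kcal/mol: on a next step of this class computed alike it is the allowance that counts: 1.3 kcal/mol around the barrier at B3LYP/def2-SVP with the median added, as in eight of ten or more of these steps. For this step the sum is 43.1 kcal/mol and the barrier at B3LYP-D3(BJ)/def2-SVP 41.6 kcal/mol: 1.5 kcal/mol apart, outside the allowance; with nothing added the two barriers lie 1.8 kcal/mol apart; this step is one of the 117 steps counted.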